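What sits on the reacting atoms? The reactant `CO[B:3](OC)[C@H:9]1[CH:1]=[CH:2][CH:5]=[C:4]1Cl` carries B3, with its two methoxy groups, on C9, and C9 also bears one hydrogen. C9 has two ring neighbours. C1 bears only hydrogen, while C4 bears the chlorine. C2 stands next to C1 and C5 next to C4, and the bond between C2 and C5 closes the ring.

Where can the boron go? Two neighbours offer two shifts. In the shift away from the group, drawn as `CO[B:3](OC)[C@H:9]1[CH:1]=[CH:2][CH:5]=[C:4]1Cl>>CO[B:3](OC)[C@@H:1]1[CH:9]=[C:4](Cl)[CH:5]=[CH:2]1`, B3-C9 breaks and B3-C1 forms, giving `CO[B:3](OC)[C@H:1]1[CH:2]=[CH:5][C:4](Cl)=[CH:9]1`. Along this path C9-C4 rises to a double bond, C2-C5 rises to a double bond, C1-C2 drops to a single bond and C5-C4 drops to a single bond. In the shift onto the substituted carbon, B3-C9 breaks and B3-C4 forms, giving `CO[B:3](OC)[C:4]1(Cl)[CH:9]=[CH:1][CH:2]=[CH:5]1`, where C4 bears both the boron and the chlorine. Along this path C9-C1 rises to a double bond, C5-C2 rises to a double bond, C4-C5 drops to a single bond and C2-C1 drops to a single bond.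

What can be said before any energy is known? The forecaster reasoned that the boron and its methoxy groups would be forced into close contact with the chlorine on arrival at C4. The forecaster argued that the chlorine would also be pulled out of conjugation with the remaining diene. Both penalties should raise the barrier of that shift. The forecaster expected that the shift away from the group would have the lower barrier, and it guessed a size for the gap.

One convention comes first: unless something else is named, barriers are counted from the reactant at its lowest located minimum and given in electronic energy, in the gas phase, at ωB97M-V/def2-TZVP//B3LYP-D3(BJ)/def2-SVP. The blind forecast that the shift away from the group path would have the lower barrier holds: the barrier in electronic energy above the reactant at its lowest located minimum at ωB97M-V/def2-TZVP//B3LYP-D3(BJ)/def2-SVP in the gas phase on the shift away from the group path, 14.3 kcal/mol, is lower than that on the shift onto the substituted carbon path, 20.4 kcal/mol. Turning to the margin, the blind forecast of 3.0 kcal/mol for the gap by which the shift away from the group path would lie below the other, both barriers taken in electronic energy above the reactant at its lowest located minimum at ωB97M-V/def2-TZVP//B3LYP-D3(BJ)/def2-SVP in the gas phase, came out 3.1 kcal/mol too small.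

The saddle points come next, and bond orders are Wiberg bond orders in the IAO basis, at B3LYP-D3(BJ)/def2-SVP. What does the boron do on its way from C9 to C1? The optimised structure has B3-C1 at 1.80 Å and B3-C9 at 1.80 Å at the transition state of the shift away from the group path. B3-C1 has covered 54% of the way to its product bond order, and B3-C9 has covered 46% of the way to its product bond order. And on the way from C9 to C4? Here the saddle point has B3-C4 at 1.84 Å and B3-C9 at 1.85 Å at the transition state of the shift onto the substituted carbon path. B3-C4 has covered 52% of the way to its product bond order, and B3-C9 has covered 48% of the way to its product bond order. B3-C4 and B3-C9 are about equally far along at the transition state of the shift onto the substituted carbon path. Where on its path does each saddle point stand? The transition state is central in both paths.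

How do the two paths compare? In the calculation, the shift away from the group path is favoured over the shift onto the substituted carbon path, of the paths computed. In figures, the barrier in electronic energy above the reactant at its lowest located minimum at ωB97M-V/def2-TZVP//B3LYP-D3(BJ)/def2-SVP in the gas phase of the shift onto the substituted carbon path lies 6.1 kcal/mol above that of the shift away from the group path.

Does the geometry of the saddle points set them apart? B3-C9 is the bond both paths break: B3-C9 at the transition state of the shift onto the substituted carbon path, 1.85 Å, is longer than that bond at the transition state of the shift away from the group path, 1.80 Å. For its bond order, the share of its change in bond order that B3-C9 has made at the transition state of the shift away from the group path, 46%, and that at the transition state of the shift onto the substituted carbon path, 48%, are about the same. What of the end points? The reaction energy in electronic energy between the reactant and the product, each at its lowest located minimum at ωB97M-V/def2-TZVP//B3LYP-D3(BJ)/def2-SVP in the gas phase on the shift onto the substituted carbon path, 4.7 kcal/mol, is higher than that on the shift away from the group path, -1.2 kcal/mol. One last check remains: what do the barriers look like at the geometry's own level? The barrier in electronic energy above the reactant at its lowest located minimum at B3LYP-D3(BJ)/def2-SVP in the gas phase on the shift away from the group path, 15.2 kcal/mol, is lower than that on the shift onto the substituted carbon path, 20.3 kcal/mol.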